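`FC(F)[CH2:6][OH:9].C/[N:3]=[CH:2]/c1cccc(C#N)c1`

The carbon C6 of the alcohol `[OH:9][CH2:6]C(F)F` bears the difluoromethyl group, two hydrogens, one of them H6, and the oxygen O9, which carries H9. The imine `C/[N:3]=[CH:2]/c1cccc(C#N)c1` has a methyl group on N3 and, on C2, a benzene ring with a cyano group in the meta position; C2 and N3 are joined by the double bond. The step as drawn is `FC(F)[CH2:6][OH:9].C/[N:3]=[CH:2]/c1cccc(C#N)c1>>FC(F)[CH:6]=[O:9].C[NH:3][CH2:2]c1cccc(C#N)c1`. The step drawn here, read from left to right, is an uncatalysed transfer of two hydrogens from an alcohol to an imine.

Two molecules go in and two come out, with nothing else in the drawing: the alcohol becomes the aldehyde `[O:9]=[CH:6]C(F)F`, and the imine becomes the secondary amine `C[NH:3][CH2:2]c1cccc(C#N)c1`. H6 goes to the carbon of the imine and H9 goes to its nitrogen. H6-C2 forms, H9-N3 forms, H6-C6 breaks and O9-H9 breaks. C6-O9 rises to a double bond and C2-N3 drops to a single bond. The cyano group and the two fluorines stay as they are in the drawing.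

To follow this we need a yardstick for the energies and one for the bonds. What follows is electronic energy at B3LYP-D3(BJ)/def2-SVP in the gas phase, with each barrier counted from the complex of the two partners, wherever nothing else is named. Bond orders are Wiberg bond orders in the IAO basis.

Four bonds are in play, so the position of the saddle point is the thing to settle now. Where does the transition state lie? At the transition state the four forming and breaking bonds stand, on average, at 59% of their change in bond order; under 40% counts as early and over 60% as late, so it is central; the per cent of the stretch measures something else, the place on the way.

Now look at the two hydrogens H9 and H6 and the four bonds they are part of. The point at 45% of the stretch of the path in which the bonds change has an electronic energy at B3LYP-D3(BJ)/def2-SVP in the gas phase of 34.9 kcal/mol above the complex of the two partners, with 1.51 Å for H6-C2 (bond order 0.34), 1.07 Å for H9-N3 (0.73), 1.29 Å for H6-C6 (0.55), 1.58 Å for O9-H9 (0.16). Measured against the saddle point, 45% of the stretch of the path in which the bonds change lies before the transition state.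

How high is the climb for this pair of molecules? The calculation finds a barrier that comes to 34.9 kcal/mol above the complex of the two partners, in electronic energy at B3LYP-D3(BJ)/def2-SVP in the gas phase. Beside it the calculation also has a barrier that comes to 39.9 kcal/mol above the complex of the two partners, in electronic energy at ωB97M-V/def2-TZVP//B3LYP-D3(BJ)/def2-SVP in the gas phase. As for the course of the energy, the path runs in one stage.

Which of the two new bonds has come further at the transition state? At the transition state, H9-N3 is further along than H6-C2. And which of the two old bonds, O9-H9 or H6-C6? At the transition state, H6-C6 is less advanced than O9-H9.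

Do the four bonds change together, or one after the other? Along the path O9-H9 changes before H6-C6, and along the path H9-N3 changes before H6-C2. At H9, O9-H9 reaches half of its change at 28% of the stretch of the path in which the bonds change, and H9-N3 reaches half of its change at 29% of that stretch. At H6, H6-C6 reaches half of its change at 50% of that stretch, and H6-C2 reaches half of its change at 52% of that stretch.

Now turn to C2 and N3, the two atoms of the imine that take up the hydrogens, and to C6 and O9 on the other side. The point at 96% of the stretch of the path in which the bonds change has an electronic energy at B3LYP-D3(BJ)/def2-SVP in the gas phase of 20.6 kcal/mol above the complex of the two partners, with 1.13 Å for H6-C2 (bond order 0.85), 1.02 Å for H9-N3 (0.87), 1.98 Å for H6-C6 (0.06), 1.90 Å for O9-H9 (0.04). At 96% of that stretch the path is not yet at its end: the energy there lies 8.4 kcal/mol above the minimum at the product end of the path. Over the whole step the calculation has a reaction energy that comes to 12.2 kcal/mol between the minima at the two ends of the path, in electronic energy at B3LYP-D3(BJ)/def2-SVP in the gas phase.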